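Let us put on the board what the forecaster could see, and what not. It had the two drawn structures, the list of bonds that change, and the method; it had no energy, no distance and no bond order from the calculation. The reactant is `[H]/N=[C:9](/[C:6](N)=[C:7](N)N)[CH2:8]C` and the product is `C[CH2:8][C:7](N)(N)[C:6](N)=[C:9]=N`. Read off the drawings: the ethyl group hangs on the imine carbon C9 through its methylene carbon C8. C9 is joined to C6, which bears one amino group, and C6 is doubly bonded to C7, which bears two amino groups. In the product C8 sits on C7. That means C8-C9 breaks and C8-C7 forms. On paper C6-C7 drops to a single bond and C6-C9 rises to a double bond. The reacting atoms C8, C9, C6 and C7 make up a ring of four atoms.

Now the reasoning from the structures alone. The forecaster pictured C8 bridging the chain from C9 to C7, bonded weakly to both ends. It reasoned that a migrating alkyl carbon should get no orbital help of the kind a hydrogen could offer, and that C8 would have no stabilising substituent of its own. The barrier was therefore expected to be very high. The forecaster argued that the amino groups should stabilise the conjugated reactant more than the product, so that the saddle point would be pushed toward the product side. From this it expected a departing bond already stretched a good way, and it guessed the arriving bond would be somewhat shorter than that one.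

We turn to the optimised saddle point, beginning with geometry. The new contact appears with C8-C7 measuring 2.27 Å at the transition state, against C8-C7 measuring 1.54 Å at the product end of the path. On this distance, the blind forecast of 2.15 Å for C8-C7 at the transition state is 0.12 Å shorter than the calculated value and counts as a hit. For the departing bond the structure shows C8-C9 measuring 2.21 Å, and we set beside it C8-C9 measuring 1.52 Å at the reactant end of the path. The blind forecast of 2.25 Å for C8-C9 at the transition state is 0.04 Å longer than the calculated value and counts as a hit. The guess that the arriving bond would be shorter than the departing one does not hold, however: the arriving bond is slightly longer.

Next we ask what the climb costs. A word on conventions before the energy: the level is ωB97M-V/def2-TZVP//B3LYP-D3(BJ)/def2-SVP in the gas phase and the energies are given in electronic energy, unless something else is named; a barrier is counted from the minimum at the reactant end of the path. Reaching this four-membered arrangement takes a barrier of 85.5 kcal/mol in electronic energy above the minimum at the reactant end of the path at ωB97M-V/def2-TZVP//B3LYP-D3(BJ)/def2-SVP in the gas phase. As for the height, the blind forecast of 60.0 kcal/mol for the barrier in electronic energy above the minimum at the reactant end of the path at ωB97M-V/def2-TZVP//B3LYP-D3(BJ)/def2-SVP in the gas phase lies 25.5 kcal/mol under the calculated value.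

What remains is where on the path the saddle point lies, and for that we need bond orders; the bond orders are of Wiberg's kind, in the IAO basis and the charges are IAO charges, at B3LYP-D3(BJ)/def2-SVP. For the two bonds to C8 we find a C8-C7 bond order of 0.34 at the transition state and a C8-C9 bond order of 0.34. In terms of progress, C8-C7 stands at 35% of its change in bond order, while C8-C9 stands at 65% of its change in bond order. Averaging is done for us: the two forming and breaking bonds have made 50% of their change in bond order on average. Concerning the position, the blind forecast that the transition state would be late does not hold: the transition state is central.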